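Let's start with the ring of five atoms in which the bonds change, and write the step out in full: `Cl[C:3]#[N+:5][O-:7].CS(=O)(=O)[C:4]#[N:6]>>CS(=O)(=O)[c:4]1[o:7][n:5][c:3](Cl)[n:6]1`. The step drawn here, read from left to right, is a 1,3-dipolar cycloaddition of a nitrile oxide to a nitrile. Look at the left side of the board. C3 carries the chlorine and is joined to N5, and N5 carries O7, with a formal positive charge on N5 and a formal negative charge on O7. In the other molecule, C4 carries the methylsulfonyl group and is joined to N6. Two bonds form, C3-N6 and O7-C4, and these close the ring, whose members are C3, N5, O7, C4 and N6. On the right side of the board, the sulfonyl group stays on C4 and the chlorine stays on C3.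

One saddle point stands between these structures, and several numbers can be quoted for it. How high is it? Which kind of energy are we talking about? Where do we put the zero?

We need a convention to begin with: barriers are counted from the separated molecules; unless something else is named they are given in electronic energy, in the gas phase, at ωB97M-V/def2-TZVP//B3LYP-D3(BJ)/def2-SVP. On that footing, the calculation finds a barrier in electronic energy above the separated molecules at ωB97M-V/def2-TZVP//B3LYP-D3(BJ)/def2-SVP in the gas phase that comes to 7.0 kcal/mol.

Now we walk through the kinds of energy one at a time, keeping the zero at the separated molecules. Zero-point energy is the next entry on the board, with a barrier in electronic energy with zero-point energy above the separated molecules at ωB97M-V/def2-TZVP//B3LYP-D3(BJ)/def2-SVP in the gas phase that comes to 7.9 kcal/mol. For enthalpy we write a barrier in enthalpy above the separated molecules at ωB97M-V/def2-TZVP//B3LYP-D3(BJ)/def2-SVP in the gas phase that comes to 7.0 kcal/mol.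

The free energy of activation is the gap in Gibbs energy between the transition state and the reactants, the quantity that enters the rate constant in transition state theory.

The plain harmonic treatment stands at a barrier in free energy (harmonic, 1 atm) above the separated molecules at ωB97M-V/def2-TZVP//B3LYP-D3(BJ)/def2-SVP in the gas phase that comes to 20.3 kcal/mol. Now the low modes get their own treatment, and we write a barrier in free energy (low modes after Grimme, 1 atm) above the separated molecules at ωB97M-V/def2-TZVP//B3LYP-D3(BJ)/def2-SVP in the gas phase that comes to 20.2 kcal/mol. The standard state comes next. The harmonic entry becomes a barrier in free energy (harmonic, 1 M) above the separated molecules at ωB97M-V/def2-TZVP//B3LYP-D3(BJ)/def2-SVP in the gas phase that comes to 18.4 kcal/mol. The low-mode entry becomes a barrier in free energy (low modes after Grimme, 1 M) above the separated molecules at ωB97M-V/def2-TZVP//B3LYP-D3(BJ)/def2-SVP in the gas phase that comes to 18.3 kcal/mol.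

That leaves the question of the zero. The two partners can also meet in a complex, and this minimum stands at the reactant end of the path. Back in electronic energy, we count from it and find a barrier in electronic energy above the complex of the two partners at ωB97M-V/def2-TZVP//B3LYP-D3(BJ)/def2-SVP in the gas phase that comes to 13.5 kcal/mol. In free energy, the same zero carries a barrier in free energy (low modes after Grimme, 1 atm) above the complex of the two partners at ωB97M-V/def2-TZVP//B3LYP-D3(BJ)/def2-SVP in the gas phase that comes to 15.3 kcal/mol.

How far apart do the two zeros lie? Counted from the complex of the two partners the barrier in electronic energy at B3LYP-D3(BJ)/def2-SVP in the gas phase is 8.4 kcal/mol higher than counted from the separated molecules. One caution: in a basis of this size each partner borrows the other's basis functions once the two are close, which lowers the complex and the transition state by a few kcal/mol against the separated molecules (basis-set superposition).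

Where does the step lead? The path ends with a reaction energy in electronic energy between the minima at the two ends of the path at ωB97M-V/def2-TZVP//B3LYP-D3(BJ)/def2-SVP in the gas phase that comes to -62.4 kcal/mol. Beside it we write a reaction energy in electronic energy between the minima at the two ends of the path at B3LYP-D3(BJ)/def2-SVP in the gas phase that comes to -56.2 kcal/mol.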